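Student: When `[CH2-][N+]#Cc1ccc(F)cc1` meets `CC#Cc1ccco1`, which carbon of the triple bond ends up bonded to the methylene carbon?

Tutor: It is a fair question, and the drawing takes us some way, so let us read the two molecules atom by atom. In `Fc1ccc([C:5]#[N+:7][CH2-:9])cc1`, C5 carries the fluorophenyl ring and is joined to N7 by a triple bond, and N7 is joined to the methylene carbon C9. The three atoms C5, N7 and C9 form a chain with two ends, C5 and C9. In `C[C:3]#[C:2]c1ccco1`, C3 carries the methyl group, C2 carries the furan ring, and a triple bond joins C3 to C2. Each end of the chain takes one carbon of the triple bond, so a five-membered ring closes. The two carbons of the triple bond carry different groups, so there are two ways to pair them with the two ends.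

Path 1 is drawn like this: `Fc1ccc([C:5]#[N+:7][CH2-:9])cc1.C[C:3]#[C:2]c1ccco1>>C[C:3]1=[C:2](c2ccco2)[CH2:9][N:7]=[C:5]1c1ccc(F)cc1`. C5-C3 forms and C9-C2 forms. The product is `CC1=C(c2ccco2)CN=C1c1ccc(F)cc1`, with the methyl-bearing carbon next to the fluorophenyl-bearing carbon. Path 2 swaps the pairing: `Fc1ccc([C:5]#[N+:7][CH2-:9])cc1.C[C:3]#[C:2]c1ccco1>>C[C:3]1=[C:2](c2ccco2)[C:5](c2ccc(F)cc2)=[N:7][CH2:9]1`. C5-C2 forms and C9-C3 forms. Its product is `CC1=C(c2ccco2)C(c2ccc(F)cc2)=NC1`, with the furan-bearing carbon next to the fluorophenyl-bearing carbon. On both paths the bond between the two former alkyne carbons is drawn triple at the start and double in the ring, and so is C5-N7.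

Three questions stay open, and for the bonds one convention comes in here: bond orders are Wiberg bond orders in the IAO basis, at B3LYP-D3(BJ)/def2-SVP. How far have the two new bonds come at each transition state? How high is each barrier? Does anything in the transition states set the paths apart?

Take the bonds. Look at path 1, where C5-C3 has made 19% of its change in bond order at the transition state of path 1, and C9-C2 has made 18% of its change in bond order. Path 2 pairs the atoms the other way, and there C5-C2 has made 17% of its change in bond order at the transition state of path 2, and C9-C3 has made 21% of its change in bond order.

Now the heights of the two paths. The level is ωB97M-V/def2-TZVP//B3LYP-D3(BJ)/def2-SVP in the gas phase and the energies are given in electronic energy, unless something else is named; a barrier is counted from the separated molecules. Set side by side, the barrier in electronic energy above the separated molecules at ωB97M-V/def2-TZVP//B3LYP-D3(BJ)/def2-SVP in the gas phase on path 1, 8.5 kcal/mol, and that on path 2, 8.1 kcal/mol, are about the same. Written as a gap, the barrier in electronic energy above the separated molecules at ωB97M-V/def2-TZVP//B3LYP-D3(BJ)/def2-SVP in the gas phase of path 2 and that of path 1 lie 0.4 kcal/mol apart, which counts as about the same. Back to your question about the methylene carbon, then: path 2 and path 1 lie too close to name a winner.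

We can still look at the transition states themselves, one question at a time. How much of the bond change has happened overall? Here the mean share of their change in bond order that the two forming bonds have made at the transition state of path 1, 19%, and that at the transition state of path 2, 19%, are about the same. How evenly do the two new bonds share that change on each path? The calculation finds that the synchronicity at the transition state of path 2, 0.88, is smaller than that at the transition state of path 1, 0.98. Within each path, how do the two bonds compare? C5-C3 and C9-C2 are about equally far along at the transition state of path 1, and at the transition state of path 2, C9-C3 and C5-C2 are about equally far along. And where on the way from the two molecules to the ring does the saddle point lie? The transition state is early in both paths.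

Looking past the transition states to the two products, the reaction energy in electronic energy between the separate, relaxed molecules of the two sides at ωB97M-V/def2-TZVP//B3LYP-D3(BJ)/def2-SVP in the gas phase on path 1, -95.4 kcal/mol, and that on path 2, -94.9 kcal/mol, are about the same. One last pair of barriers comes from the geometry calculations themselves: the barrier in electronic energy above the separated molecules at B3LYP-D3(BJ)/def2-SVP in the gas phase on path 1, 5.5 kcal/mol, and that on path 2, 5.4 kcal/mol, are about the same.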